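`C1CCC([C@@H:4]([CH:6]=[CH2:1])[S:8][C:5]#[N:2])C1>>C1CCC(/[CH:4]=[CH:6]\[CH2:1][N:2]=[C:5]=[S:8])C1`

`COC(OC)[C@@H:4]([CH:6]=[CH2:1])[S:8][C:5]#[N:2]>>COC(OC)/[CH:4]=[CH:6]\[CH2:1][N:2]=[C:5]=[S:8]`

As drawn, from left to right, either reaction is a [3,3]-sigmatropic rearrangement of an allylic cyanate or thiocyanate to an isocyanate or isothiocyanate.

The two reactants differ in one group, the substituent on C4. In the cyclopentyl member, a ring of five carbons is joined to C4 through one of its ring carbons; in the dimethoxymethyl member, C4 carries a carbon that bears one hydrogen and two methoxy groups. The rest of the drawing is common to both molecules. C4 is a stereocentre that also carries one hydrogen, the vinyl group made up of C6 and C1, and the sulfur S8 of the thiocyanate group, in which S8 is bonded to C5 and C5 is triply bonded to N2. The atoms C1, C6, C4, S8, C5 and N2 form a chain of six. In both reactions the N2-C1 bond forms and the S8-C4 bond breaks. In the same step, C6-C1 drops to a single bond, C4-C6 rises to a double bond, C5-S8 rises to a double bond, and N2-C5 goes from a triple to a double bond. The changed group sits on C4, one of the two atoms of the breaking bond, and none of its own bonds changes. In each product the isothiocyanate group of N2, C5 and S8 stands on the methylene carbon C1, and C4, now an alkene carbon with one hydrogen, bears the changed group cis to C1 across the double bond to C6.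

The geometries come from the gas phase for both media; a gap is called only where it is larger than 1.0 kcal/mol; for either member a barrier is the height above the reactant at its lowest located minimum; all barriers here are electronic energies from one level, B3LYP-D3(BJ)/def2-SVP. In the gas phase the barrier is 17.5 kcal/mol for the cyclopentyl member and 18.0 kcal/mol for the dimethoxymethyl member, a gap of 0.5 kcal/mol: too close to call. In a conductor-like polarizable continuum model of toluene the calculation gives 17.3 kcal/mol for the cyclopentyl member and 18.4 kcal/mol for the dimethoxymethyl member; the gap is 1.1 kcal/mol, and the lower barrier is the cyclopentyl member's. The change from the gas phase to the conductor-like model of toluene moves the cyclopentyl member's barrier by -0.2 kcal/mol and the dimethoxymethyl member's by +0.4 kcal/mol; taken as the dimethoxymethyl member's barrier less the cyclopentyl member's, the gap is +0.5 kcal/mol in the gas phase and +1.1 kcal/mol in the conductor-like model of toluene, a move of 0.6 kcal/mol. With 206 pairs of 148 reactions of this class counted, by size, the median move is 0.6 kcal/mol for a barrier and 0.4 kcal/mol for a gap, and eight gaps of ten move by 1.1 kcal/mol or less; of the 141 pairs whose gap is called in the gas phase, the order is kept in the conductor-like model of toluene by 137, turned round by none and too close to call for 4; this pair is one of those counted. When a further pair of the class is taken up, carry the gap over from the gas phase to the conductor-like model of toluene unchanged and allow 1.1 kcal/mol, which covers eight cases of ten; the barriers themselves move somewhat further: 0.6 kcal/mol in the median against 0.4 kcal/mol, less than twice as far; none of these numbers says how accurate the continuum model is. This pair's own move of the gap, 0.6 kcal/mol, lies within the 1.1 kcal/mol of eight in ten; and an order that cannot be called in the gas phase is called in the conductor-like model of toluene: the lower barrier is the cyclopentyl member's.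

How often such an estimate holds was counted on some computed cases of the class; for further cases it may hold less often.

On the same geometries the more reliable ωB97M-V/def2-TZVP gives gas-phase barriers of 26.6 kcal/mol for the cyclopentyl member and 26.4 kcal/mol for the dimethoxymethyl member.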